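Reading the groups off `[H]/[N:7]=[C:6](C)/[C:5](O)=[CH:4]\N>>C[C:6]1=[C:5](O)[CH:4](N)[NH:7]1`: a methyl group on C6, a hydroxyl group on C5, an amino group on C4, and one hydrogen on N7. By its class are meant the steps of two public data sets, computed anew, that share its pattern of bonds formed, broken and changed in order between the same elements. The reactant is an open chain, and the part to keep an eye on runs N7, C6, C5, C4, with N7 and C4 as its two ends. C6-N7 is drawn as a double bond, which makes this an imine whose nitrogen carries just that hydrogen. C5-C4 is drawn as a second double bond, and C5-C6 is the single bond between the two, so the chain is a conjugated azadiene. The C5-C4 double bond gets a note of its own: hydroxyl at one end, amino at the other, so it is an enol and an enamine in the same unit. C4 also carries one hydrogen. Neither side has a formal charge, and one molecule goes to one molecule, with the same atoms on both sides. Now the step. The two chain ends join: C4-N7 forms. C5-C4 drops to a single bond, C5-C6 rises to a double bond, and C6-N7 drops to a single bond. Nothing breaks outright and no hydrogen changes its atom. At the saddle point the reacting atoms form a ring of four atoms. The product is a four-membered ring closed by the new bond: its double bond now lies between the carbons bearing the methyl and hydroxyl groups, and C4 is a saturated carbon with two nitrogens on it, N7 and the amino nitrogen. Geometries from B3LYP-D3(BJ)/def2-SVP; on them electronic energies in the gas phase, barriers from the minimum at the reactant end of the path. The barrier of this step: 55.8 kcal/mol at M06-2X/def2-TZVP; 54.0 kcal/mol at ωB97M-V/def2-TZVP; the move, -1.8 kcal/mol. Of its class 261 steps are computed alike: for them that move has a median of -1.6 kcal/mol, and eight of ten lie between -2.2 kcal/mol and -1.2 kcal/mol: this step lies inside that span. A next step of this class computed alike: its barrier at M06-2X/def2-TZVP plus the class's median, give or take 0.6 kcal/mol, is what to expect at ωB97M-V/def2-TZVP: it held in eight of ten or more of these steps. This step's own sum, 54.2 kcal/mol, misses its barrier at ωB97M-V/def2-TZVP by 0.2 kcal/mol: within the allowance; taken as it is, the barrier at M06-2X/def2-TZVP misses that at ωB97M-V/def2-TZVP by 1.8 kcal/mol; this step is one of the 261 steps counted.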